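Read the groups off the left side of `C[CH2:2][C@@H:4](CCC#N)[N+:1](C)(C)[O-:3]>>C/[CH:2]=[CH:4]/CCC#N.C[N:1](C)[OH:3]`: C4 bears the nitrogen N1, and its neighbour C2 bears the hydrogen H2. As drawn, from left to right, this step is a Cope elimination.

The starting molecule, `C[CH2:2][C@@H:4](CCC#N)[N+:1](C)(C)[O-:3]`, is an amine oxide. N1 carries a formal positive charge, two methyl groups and O3, and O3 carries a formal negative charge. C4 is a stereocentre: its other two groups are one hydrogen and a chain of two methylene groups ending in a cyano group. C2 holds a methyl group and one further hydrogen alongside H2.

The product side has two neutral molecules. One is the nitrile `C/[CH:2]=[CH:4]/CCC#N`, with a trans double bond drawn between C2 and C4, the methyl group on C2 and the cyano-bearing chain on C4. The other is the hydroxylamine `C[N:1](C)[OH:3]`, in which N1 carries two methyl groups and O3 carries the former H2. H2 passes from C2 to O3. H2-O3 is the new bond. H2-C2 breaks. C4-N1 breaks as well, and that bond is what separates the two product molecules. C2-C4 rises to a double bond. The stereocentre at C4 is gone on the product side.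

Electronic energies in the gas phase are used throughout; both levels are run on one set of geometries, from B3LYP-D3(BJ)/def2-SVP; a reaction energy is the difference between the separate, relaxed molecules of the two sides. The reaction energy of this step is -4.6 kcal/mol at B3LYP/def2-SVP, 4.2 kcal/mol at B3LYP-D3(BJ)/def2-SVP, a shift of +8.8 kcal/mol; the two levels give the reaction energy opposite signs. Over 81 counted steps of this class, the shift has a median of +8.3 kcal/mol, eight of ten from +6.8 kcal/mol to +10.5 kcal/mol; this step is not among those counted; it lies inside that span. For a further step in this class, add 8.3 kcal/mol to the value at B3LYP/def2-SVP, and the result estimates that step's reaction energy at B3LYP-D3(BJ)/def2-SVP, usually to within 2.2 kcal/mol, as far as that span reaches from the median; the margin is on the shift between the two levels alone, not on how accurate either level is. Worked on this step, -4.6 kcal/mol plus 8.3 kcal/mol makes 3.7 kcal/mol; at B3LYP-D3(BJ)/def2-SVP the calculation gives 4.2 kcal/mol; the two values lie 0.5 kcal/mol apart, inside the margin; without the median shift the two values lie 8.8 kcal/mol apart.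

How often such an estimate holds was counted on some computed cases of the class; for further cases it may hold less often.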